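`COC[C:9]#[N+:8][CH2-:3].C[C:7](C)=[N:5]CC#N`

Two bonds have to be made in this step, C9-C7 and C3-N5, and the drawing shows none that has to be broken outright. In the same step, C7-N5 drops to a single bond and C9-N8 drops from a triple to a double bond. The reaction as drawn is `COC[C:9]#[N+:8][CH2-:3].C[C:7](C)=[N:5]CC#N>>COC[C:9]1=[N:8][CH2:3][N:5](CC#N)[C:7]1(C)C`. As drawn, from left to right, this step is a 1,3-dipolar cycloaddition of a nitrile ylide to an imine.

The left-hand partner, `COC[C:9]#[N+:8][CH2-:3]`, carries a formal positive charge on N8 and a formal negative charge on C3. N8 is bonded to both C9 and C3, and C9 bears a methoxymethyl group. The right-hand partner, `C[C:7](C)=[N:5]CC#N`, has a double bond between C7 and N5; C7 carries two methyl groups and N5 a cyanomethyl group. The new bonds pair C3 with N5 and C9 with C7. The product, `COC[C:9]1=[N:8][CH2:3][N:5](CC#N)[C:7]1(C)C`, holds a five-membered ring and carries no formal charges. That ring runs through C9, N8, C3, N5 and C7. N5 ends up with three bonds to carbon: to C3, to C7 and to the cyanomethyl carbon. The cyano group and the methoxy group are drawn alike on both sides.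

What is open is how the energy and the two distances run along the path. For the energies, here the level is B3LYP-D3(BJ)/def2-SVP in the gas phase, energies are told in electronic energy and a barrier is measured from the complex of the two partners, save where something else is named. For the bonds, by bond order is meant the Wiberg bond order in the IAO basis. The path runs in one stage.

How far apart do C9 and C7, and C3 and N5, stand at a point short of the transition state? In the calculation, the point at 26% of the stretch of the path in which the bonds change has an electronic energy at B3LYP-D3(BJ)/def2-SVP in the gas phase of 7.6 kcal/mol above the complex of the two partners, with 2.40 Å for C9-C7 (bond order 0.15), 2.75 Å for C3-N5 (0.08).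

Where does the transition state lie? The transition state lies at 47% of the stretch of the path in which the bonds change. How high does it stand? The climb comes out as a 10.3 kcal/mol barrier in electronic energy above the complex of the two partners at B3LYP-D3(BJ)/def2-SVP in the gas phase. Beside it stands a 12.5 kcal/mol barrier in electronic energy above the complex of the two partners at ωB97M-V/def2-TZVP//B3LYP-D3(BJ)/def2-SVP in the gas phase. How far have the two forming bonds come at that transition state? Early or late is judged here by the bond orders: on average the two forming bonds have come 29% of their way at the transition state (early under 40%, late over 60%), which makes it early; the place on the way, in per cent of the stretch, is a second measure.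

What lengths do C9-C7 and C3-N5 reach at the close of that stretch? Subsequently, the point at 99% of the stretch of the path in which the bonds change has an electronic energy at B3LYP-D3(BJ)/def2-SVP in the gas phase of 36.9 kcal/mol below the complex of the two partners, with 1.62 Å for C9-C7 (bond order 0.92), 1.64 Å for C3-N5 (0.90). The point at 99% of that stretch is not the path's end: its energy stands 11.5 kcal/mol above the minimum at the product end of the path. The calculation gives a -48.4 kcal/mol reaction energy in electronic energy between the minima at the two ends of the path at B3LYP-D3(BJ)/def2-SVP in the gas phase.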